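What barrier does the step `Cc1c[n:9][cH:8]o1>>Cc1c[nH:9][c-:8][o+]1` have in each of two calculations on one set of geometries, where does the difference stand among the steps of its class, and what allowance does that give for a next step of the class?

In the reactant `Cc1c[n:9][cH:8]o1`, C8 carries H8 and sits between the ring oxygen and N9, while N9 has two ring neighbours, C8 and a ring carbon that bears a hydrogen. Sorted by what happens to the bonds, this step stands with steps that start from one molecule, from two public data sets, recomputed alike, in which likewise a hydrogen-nitrogen bond forms and a carbon-hydrogen bond breaks. The sorting looks at the changing bonds and at which of them share an atom, at nothing beyond in the molecule; the members hold up to 9 non-hydrogen atoms.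

The reactant is an oxazole, a five-membered ring of one oxygen, one nitrogen and three carbons, and all its ring atoms are drawn uncharged. Its methyl group stands on the ring carbon that is bonded to the oxygen, the one other than C8. The reacting atoms C8 and N9 are directly bonded, and H8 shifts from one to the other within the one molecule: C8-H8 breaks and N9-H8 forms. The product `Cc1c[nH:9][c-:8][o+]1` is new in three places: N9 now bears the former H8, C8 holds its two ring bonds and a formal negative charge, and the ring oxygen is drawn with a formal positive charge.

Gas phase, electronic energies, barriers from the minimum at the reactant end of the path; the geometries come from B3LYP-D3(BJ)/def2-SVP. This step's barrier is 74.4 kcal/mol at B3LYP-D3(BJ)/def2-SVP and 71.9 kcal/mol at ωB97M-V/def2-TZVP: it moves by -2.5 kcal/mol. The class's own record, 223 steps computed alike: a median move of -0.8 kcal/mol, eight of ten from -2.2 kcal/mol to +1.9 kcal/mol: this step lies under the lower end of that span. Here the allowance outweighs the class's median move, -0.8 kcal/mol; for a next step computed alike expect the barrier at ωB97M-V/def2-TZVP within 2.7 kcal/mol of its barrier at B3LYP-D3(BJ)/def2-SVP plus the class's median: of the steps counted, eight of ten or more bear that out. For this step the sum of 74.4 kcal/mol and the median is 73.6 kcal/mol; the barrier at ωB97M-V/def2-TZVP is 71.9 kcal/mol, 1.7 kcal/mol away, within the allowance; without the median the distance is 2.5 kcal/mol; the allowance is the greater distance from the median to an end of the span, so a step past the end nearer the median may still lie within it. This step is one of the 223 steps counted.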